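`F[C:7]([CH:8]=[C:6]=[O:9])=[O:1].C[C:3]#[CH:5]>>C[c:3]1[c:6](=[O:9])[cH:8][c:7](F)[o:1][cH:5]1`

`C1CCC([C:7]([CH:8]=[C:6]=[O:9])=[O:1])C1.C[C:3]#[CH:5]>>C[c:3]1[c:6](=[O:9])[cH:8][c:7](C2CCCC2)[o:1][cH:5]1`

Taken from left to right as drawn, the one reaction is a [4+2] cycloaddition of an alpha-oxoketene with an alkyne to a 4H-pyran-4-one and so is the other.

The fluoro member and the cyclopentyl member share the same alkyne, with a methyl group on C3 and a hydrogen on C5, and the same acyl ketene skeleton on the left-hand side: C7 bears O1 as a carbonyl oxygen and is joined through C8 to C6, the ketene carbon that bears O9. The right-hand side of each holds one molecule, a six-membered ring of O1, C5, C3, C6, C8 and C7, with O9 as the ketone oxygen on C6. The right-hand side has two bonds that the left-hand side lacks, O1-C5 and C6-C3. No link between two atoms is gone outright. C7-C8 rises to a double bond, O1-C7 drops to a single bond, C8-C6 drops to a single bond, and the triple bond C5-C3 becomes a ring double bond. The one group that differs stands on C7: a fluorine atom in the fluoro member, a cyclopentyl ring bonded through one of its carbons in the cyclopentyl member. On the left-hand side this group sits on the carbonyl carbon, an atom whose bonds to O1 and C8 both change. On the right-hand side it sits on the ring carbon C7, between O1 and C8, with C7 next to O1, an end of the new O1-C5 bond, and two bonds from C6, an end of the new C6-C3 bond.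

The same structures, those optimised in the gas phase, are used in both media; what is compared throughout is the electronic reaction energy at B3LYP-D3(BJ)/def2-SVP; either member's reaction energy is a difference between the separate, relaxed molecules of the two sides: right-hand side less left-hand side; lower means further towards the negative; at 1.0 kcal/mol or less apart, two reaction energies are too close to call. The reaction energies in the gas phase are -48.5 kcal/mol (the fluoro member) and -62.3 kcal/mol (the cyclopentyl member): the cyclopentyl member is lower in reaction energy by 13.8 kcal/mol. The fluoro member has a reaction energy of -47.5 kcal/mol in a conductor-like polarizable continuum model of toluene, the cyclopentyl member one of -61.7 kcal/mol: a difference of 14.2 kcal/mol, and the cyclopentyl member lies lower. On paper, the cyclopentyl member's reaction forwards and the fluoro member's backwards add up to an exchange, whose energy is the cyclopentyl member's reaction energy less the fluoro member's. The shifts from the gas phase to the conductor-like model of toluene are +1.0 kcal/mol (the fluoro member) and +0.6 kcal/mol (the cyclopentyl member); the difference between the two changes by 0.4 kcal/mol, from -13.8 kcal/mol to -14.2 kcal/mol. For this class the count runs over 333 pairs, which draw on 229 reactions: a pair's difference changes by a median of 0.2 kcal/mol, against 0.6 kcal/mol for a reaction energy alone, both as sizes; in eight pairs out of ten the change is 0.5 kcal/mol or less; 217 pairs can be ranked in the gas phase, and in the conductor-like model of toluene the ranking is unchanged in 207, reversed in none and lost, as too close, in 10; that count includes this pair. If the pair is a new one of this class, estimate the difference in the conductor-like model of toluene by the one in the gas phase; eight times out of ten the two lie within 0.5 kcal/mol; the ranking is kept in 207 of 217 ranked pairs; for a single reaction energy the median shift is 0.6 kcal/mol, two times the difference's 0.2 kcal/mol or more; the counts compare one setting with the other and give no verdict on the continuum model. For this pair the rule is off by 0.4 kcal/mol, a miss within the 0.5 kcal/mol that covers eight pairs in ten; in the gas phase as in the conductor-like model of toluene, the lower reaction energy belongs to the cyclopentyl member.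

How often such an estimate holds was counted on some computed cases of the class; for further cases it may hold less often.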